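Both reactions are drawn with the same carbene, `[Cl:9][C:7][Cl:8]`, whose carbon C7 bears two chlorine atoms. The trifluoromethyl member pairs it with the alkyne `[CH:2]#[C:6]C(C)(C)C(F)(F)F`, and the 3-cyanophenyl member pairs it with the alkyne `[CH:2]#[C:6]C(C)(C)c1cccc(C#N)c1`. In each alkyne C2 is the terminal carbon, with its hydrogen, and C6 is the internal carbon, bonded to a quaternary carbon that bears two methyl groups. The varied group stands on that same quaternary carbon, which separates it from C6. It sits on no atom that gains a bond and next to none. The reaction as drawn for the trifluoromethyl member is `[Cl:9][C:7][Cl:8].CC(C)(C(F)(F)F)[C:6]#[CH:2]>>CC(C)(C(F)(F)F)[C:6]1=[CH:2][C@@:7]1([Cl:9])[Cl:8]`, and that for the 3-cyanophenyl member is `[Cl:9][C:7][Cl:8].CC(C)(c1cccc(C#N)c1)[C:6]#[CH:2]>>CC(C)(c1cccc(C#N)c1)[C:6]1=[CH:2][C@@:7]1([Cl:9])[Cl:8]`. C7-C2 and C7-C6 are the two bonds that form. The product as drawn holds a three-membered ring.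

The forecaster pictured the carbene as an electrophile taking electron density from the triple bond. It reasoned that whatever drained the alkyne would raise the barrier. It assumed that neither group would be conjugated with the triple bond, with the quaternary carbon standing between them. The trifluoromethyl group was thought to pull density strongly out of the triple bond from one saturated carbon away. The 3-cyanophenyl group was thought to withdraw density too, but the forecaster expected that pull to be weakened by the meta position of the cyano group. It also expected the polarizable ring to give some density back toward the triple bond. The forecaster concluded that the 3-cyanophenyl member would have the lower barrier and that the quaternary carbon would keep the gap between the members narrow.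

What follows is electronic energy at ωB97M-V/def2-TZVP on geometries from B3LYP-D3(BJ)/def2-SVP in the gas phase wherever nothing else is named, with each barrier counted from the separated molecules. The blind forecast that the 3-cyanophenyl member would have the lower barrier holds: the barrier in electronic energy above the separated molecules at ωB97M-V/def2-TZVP//B3LYP-D3(BJ)/def2-SVP in the gas phase for the 3-cyanophenyl member, 2.0 kcal/mol, is lower than that for the trifluoromethyl member, 3.1 kcal/mol. On the size of the gap, the blind forecast of 1.3 kcal/mol for the gap by which the 3-cyanophenyl member would lie below the other, both barriers taken in electronic energy above the separated molecules at ωB97M-V/def2-TZVP//B3LYP-D3(BJ)/def2-SVP in the gas phase, came out 0.2 kcal/mol too large, which counts as a hit. Set side by side, the barrier in electronic energy above the separated molecules at ωB97M-V/def2-TZVP//B3LYP-D3(BJ)/def2-SVP in the gas phase of the 3-cyanophenyl member lies 1.1 kcal/mol below that of the trifluoromethyl member.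

The next question concerns the saddle points themselves, beginning with the distances from C7 to the two alkyne carbons. C7-C6 at the transition state of the trifluoromethyl member, 2.18 Å, is shorter than C7-C2, 2.60 Å, and C7-C2 at the transition state of the 3-cyanophenyl member, 2.61 Å, is longer than C7-C6, 2.15 Å. The bond orders are of Wiberg's kind, in the IAO basis, at B3LYP-D3(BJ)/def2-SVP. With these measures in hand, the two members are about the same in the C7-C2 distance, the C7-C6 distance, the mean share of their change in bond order that the two forming bonds have made and the synchronicity, all at the transition state. As for the position of the saddle point along the path, the transition state is early in both members.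

The far end of the step comes next: the reaction energy in electronic energy between the separate, relaxed molecules of the two sides at ωB97M-V/def2-TZVP//B3LYP-D3(BJ)/def2-SVP in the gas phase for the trifluoromethyl member, -68.4 kcal/mol, and that for the 3-cyanophenyl member, -67.8 kcal/mol, are about the same. Recounted on the method that supplied the geometries, the barrier in electronic energy above the separated molecules at B3LYP-D3(BJ)/def2-SVP in the gas phase for the 3-cyanophenyl member, -3.5 kcal/mol, is lower than that for the trifluoromethyl member, -1.9 kcal/mol.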